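Student: What does "the barrier" mean for this ring opening, and how high is it?

Tutor: On the left of `C[Si](C)(C)[C@H:5]1[C:1](=O)[CH:4]=[C:6]1c1ccco1>>C[Si](C)(C)/[CH:5]=[C:6](\c1ccco1)[CH:4]=[C:1]=O`, the trimethylsilyl group sits on C5, the furyl group sits on C6, and the carbonyl oxygen sits on C1. C4 carries one hydrogen and a double bond to C6. C1 is bonded to both C4 and C5, and C6 links those two, so the carbons close a ring. Across the arrow, C1-C5 breaks. C1-C4 rises to a double bond, C6-C5 rises to a double bond, and C4-C6 drops to a single bond. As drawn, from left to right, this step is an electrocyclic ring opening of a cyclobutenone to a vinylketene.

What could one say from these structures alone? One would expect the two groups to matter. The forecaster reasoned that silicon on C5 should ease the loss of C1-C5. It reasoned, mistakenly, that the furyl group should gain conjugation in the open product; that group is already conjugated with the enone in the ring, and is only cross-conjugated with the ketene after opening. On the forecaster's reasoning, both effects should pull the barrier below that of an unsubstituted cyclobutenone. The forecaster argued that the gain from opening the ring should be offset by the cost of turning a ketone carbonyl into a ketene. It concluded that the supposed gain in conjugation and the silyl group should tip the balance slightly toward the open form.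

Now to your question. The word needs a setting before it means a number, because one saddle point can be quoted in several correct ways. Unless something else is named, an energy here is an electronic energy at ωB97M-V/def2-TZVP on geometries from B3LYP-D3(BJ)/def2-SVP in the gas phase, and a barrier is counted from the reactant at its lowest located minimum. For this opening the calculation finds a barrier of 26.9 kcal/mol in electronic energy above the reactant at its lowest located minimum at ωB97M-V/def2-TZVP//B3LYP-D3(BJ)/def2-SVP in the gas phase. The blind forecast of 26.0 kcal/mol for the barrier in electronic energy above the reactant at its lowest located minimum at ωB97M-V/def2-TZVP//B3LYP-D3(BJ)/def2-SVP in the gas phase lies 0.9 kcal/mol under the calculated value and counts as a hit.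

Now let the method vary while the structures stay put. Keeping the structures of the saddle point and of the minima on both sides as B3LYP-D3(BJ)/def2-SVP gave them, the barrier in electronic energy above the reactant at its lowest located minimum in the gas phase is 24.2 kcal/mol at B3LYP-D3(BJ)/def2-SVP, 22.5 kcal/mol at B3LYP-D3(BJ)/def2-TZVP, 26.3 kcal/mol at M06-2X/def2-TZVP, 29.5 kcal/mol at ωB97X-D/def2-SVP and 26.9 kcal/mol at ωB97M-V/def2-TZVP. Each of these can also be read as a shift from the starting method. Begin with the basis set: going from B3LYP-D3(BJ)/def2-SVP to B3LYP-D3(BJ)/def2-TZVP//B3LYP-D3(BJ)/def2-SVP, in electronic energy in the gas phase, lowers the barrier, counted from the reactant at its lowest located minimum, by 1.7 kcal/mol. Next, going from B3LYP-D3(BJ)/def2-SVP to M06-2X/def2-TZVP//B3LYP-D3(BJ)/def2-SVP, in electronic energy in the gas phase, raises the barrier, counted from the reactant at its lowest located minimum, by 2.1 kcal/mol. Finally, going from B3LYP-D3(BJ)/def2-SVP to ωB97X-D/def2-SVP//B3LYP-D3(BJ)/def2-SVP, in electronic energy in the gas phase, raises the barrier, counted from the reactant at its lowest located minimum, by 5.2 kcal/mol.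

That leaves the place where the step leads. The path ends with a reaction energy of 3.0 kcal/mol in electronic energy between the minima at the two ends of the path at ωB97M-V/def2-TZVP//B3LYP-D3(BJ)/def2-SVP in the gas phase. The same pair of minima shows a reaction energy of 2.4 kcal/mol in electronic energy between the minima at the two ends of the path at B3LYP-D3(BJ)/def2-SVP in the gas phase. The separated molecules show a reaction energy of 2.2 kcal/mol in electronic energy between the separate, relaxed molecules of the two sides at ωB97M-V/def2-TZVP//B3LYP-D3(BJ)/def2-SVP in the gas phase. The blind forecast of -2.0 kcal/mol for the reaction energy in electronic energy between the separate, relaxed molecules of the two sides at ωB97M-V/def2-TZVP//B3LYP-D3(BJ)/def2-SVP in the gas phase lies 4.2 kcal/mol under the calculated value.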